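`N#C[C:7]1=[CH:5]C[CH:2]=[CH:4]1.N#C[CH:9]=[CH2:1]`

Two bonds have to be made: C5-C9 forms and C2-C1 forms. Nothing is cut outright. Around these two, C7-C4 rises to a double bond, while C5-C7, C4-C2 and C9-C1 each drop to a single bond. The starting molecules are `N#C[C:7]1=[CH:5]C[CH:2]=[CH:4]1`, a five-membered ring bearing a cyano group on C7, and `N#C[CH:9]=[CH2:1]`, whose cyano group stands on C9. What comes out is the bicyclic dinitrile `N#C[C:7]1=[CH:4][C@@H:2]2C[C@H:5]1[C@@H:9](C#N)[CH2:1]2`. At the saddle point the reacting atoms form a ring of six atoms, and its shape is exo.

What must be settled before any height is quoted? The convention, and here it is: unless something else is named, an energy here is an electronic energy at B3LYP-D3(BJ)/def2-SVP in the gas phase, and a barrier is counted from the separated molecules. The saddle point and the minima on both sides were optimised at that level; every other level named below is a single point on those structures.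

How high is the climb at the geometry's own level? The optimised structures yield a barrier of 9.7 kcal/mol in electronic energy above the separated molecules at B3LYP-D3(BJ)/def2-SVP in the gas phase. What remains once the dispersion term is left out of the same basis set? That single point returns a barrier of 18.7 kcal/mol in electronic energy above the separated molecules at B3LYP/def2-SVP//B3LYP-D3(BJ)/def2-SVP in the gas phase. And with the other basis set? There one finds a barrier of 17.9 kcal/mol in electronic energy above the separated molecules at B3LYP/6-31G(d)//B3LYP-D3(BJ)/def2-SVP in the gas phase. What does the next family of levels say? Its first member has a barrier of 11.0 kcal/mol in electronic energy above the separated molecules at M06-2X/6-31G(d)//B3LYP-D3(BJ)/def2-SVP in the gas phase, and its second has a barrier of 12.4 kcal/mol in electronic energy above the separated molecules at M06-2X/6-311+G(d,p)//B3LYP-D3(BJ)/def2-SVP in the gas phase. The remaining level comes to a barrier of 9.3 kcal/mol in electronic energy above the separated molecules at PBE0-D3(BJ)/def2-TZVP//B3LYP-D3(BJ)/def2-SVP in the gas phase.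

How does the product side stand? At the geometry's own level the calculation finds a -28.7 kcal/mol reaction energy in electronic energy between the separate, relaxed molecules of the two sides at B3LYP-D3(BJ)/def2-SVP in the gas phase.

Now each difference against the geometry's own level, in the same order. For the dispersion term, at B3LYP-D3(BJ)/def2-SVP, in electronic energy, the D3(BJ) dispersion term lowers the barrier, counted from the separated molecules, by 9.0 kcal/mol. Next, set against B3LYP-D3(BJ)/def2-SVP, B3LYP/6-31G(d)//B3LYP-D3(BJ)/def2-SVP raises the barrier, counted from the separated molecules, by 8.2 kcal/mol, both in electronic energy in the gas phase. Then, set against B3LYP-D3(BJ)/def2-SVP, M06-2X/6-31G(d)//B3LYP-D3(BJ)/def2-SVP raises the barrier, counted from the separated molecules, by 1.3 kcal/mol, both in electronic energy in the gas phase. Further, set against B3LYP-D3(BJ)/def2-SVP, M06-2X/6-311+G(d,p)//B3LYP-D3(BJ)/def2-SVP raises the barrier, counted from the separated molecules, by 2.6 kcal/mol, both in electronic energy in the gas phase. Finally, set against B3LYP-D3(BJ)/def2-SVP, PBE0-D3(BJ)/def2-TZVP//B3LYP-D3(BJ)/def2-SVP moves the barrier, counted from the separated molecules, by 0.5 kcal/mol, which counts as about the same, both in electronic energy in the gas phase.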